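On seeing the structures, the forecaster thought of a dipole adding across an alkene to close a pyrazolidine ring. The forecaster reasoned that the occupied frontier orbital of the dipole would pair with the empty one of the enal. It reasoned that the weight of these orbitals should sit on the two terminal carbons (a mistake for the dipole, whose occupied frontier orbital is largest on the terminal nitrogen), so the carbon-carbon contact was expected to be tight at the saddle point and the nitrogen-carbon contact was expected to stay long. For the height of the climb, the forecaster argued that a charge-separated dipole should react readily, and it expected the cost of bringing two molecules into one to add to the free energy. The forecaster judged that a step giving off energy should have an early transition state.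

What has to be known before any of this can be tested? To begin with, who is who: partner A is `[CH2:6]=[N+:5](C)[N-:8]C(=O)OC`, which bears N5, C6 and N8, and partner B is `[CH2:1]=[CH:2]C=O`, which bears C1 and C2. As drawn, C6-C1 forms and N8-C2 forms, and the product carries a five-membered ring. The path examined is the exo one, with the enal s-cis.

How close have the two carbons come at the saddle point? The optimised structure has C6-C1 at 2.18 Å at the transition state, against C6-C1 at 1.54 Å at the product end of the path. On this distance, the blind forecast of 2.20 Å for C6-C1 at the transition state was 0.02 Å too long, which counts as a hit.

And the nitrogen end? There the same structure shows N8-C2 at 2.38 Å. The forecast of 2.70 Å for N8-C2 was 0.32 Å too long.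

Distances alone do not say how much bonding there is, and a second measure is needed. Its definition comes with it: charges are IAO charges and bond orders are Wiberg bond orders in the IAO basis, at B3LYP-D3(BJ)/def2-SVP. By that measure C6-C1 stands at 36% of its change in bond order at the transition state, and N8-C2 stands at 19% of its change in bond order. Which motion carries the system over the top? The saddle point has a single imaginary frequency of 291i cm-1, and C6-C1 makes up 87% of the stretching of the two forming bonds in the imaginary mode. Averaged over both contacts, the two forming bonds have made 27% of their change in bond order on average at the transition state. As to the position of the saddle point on the path, the blind forecast that the transition state would be early holds: the transition state is early.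

Which orbital pairing lies closer in energy? In the calculation, the gap from the HOMO of partner A to the LUMO of partner B at B3LYP-D3(BJ)/def2-SVP, 4.0 eV, is smaller than the gap from the HOMO of partner B to the LUMO of partner A at B3LYP-D3(BJ)/def2-SVP, 5.6 eV. How much charge passes between the two molecules? At the saddle point partner A has given up 0.08 e of charge at the transition state.

What remains is the energy, and a number is worth nothing until its convention is fixed: what follows is free energy (low modes after Grimme, 1 M) at ωB97M-V/def2-TZVP on geometries from B3LYP-D3(BJ)/def2-SVP in the gas phase wherever nothing else is named, with each barrier counted from the separated molecules. Where does the ring end up? The computed thermodynamics show a reaction energy in free energy (low modes after Grimme, 1 M) between the separate, relaxed molecules of the two sides at ωB97M-V/def2-TZVP//B3LYP-D3(BJ)/def2-SVP in the gas phase that comes to -35.1 kcal/mol. What do the two molecules pay to reach the shape of the saddle point, and what do they get back? Here the 8.7 kcal/mol of electronic energy to distort partner A, the 6.0 kcal/mol of electronic energy to distort partner B and the electronic interaction energy of -19.2 kcal/mol between them add up to the barrier of -4.5 kcal/mol in electronic energy above the separated molecules at B3LYP-D3(BJ)/def2-SVP in the gas phase. How high is the climb that the forecaster was asked about? The calculation finds a 14.9 kcal/mol barrier in free energy (low modes after Grimme, 1 M) above the separated molecules at ωB97M-V/def2-TZVP//B3LYP-D3(BJ)/def2-SVP in the gas phase. Set against this number, the blind forecast of 22.0 kcal/mol for the barrier in free energy (low modes after Grimme, 1 M) above the separated molecules at ωB97M-V/def2-TZVP//B3LYP-D3(BJ)/def2-SVP in the gas phase was 7.1 kcal/mol too high.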